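Which bonds, by their atom labels, have to be broken and made in `CO[C:2]1=[C:8](OC(C)C)[CH2:3][N:9]=[N:4][CH2:7]1>>CO[C:2]([C:8](OC(C)C)=[CH2:3])=[CH2:7].[N:9]#[N:4]`? As drawn, from left to right, this step is a retro-Diels-Alder loss of dinitrogen from a 3,6-dihydropyridazine to a diene. Start with the reactant, `CO[C:2]1=[C:8](OC(C)C)[CH2:3][N:9]=[N:4][CH2:7]1`, a six-membered ring of four carbons and two nitrogens. C8-C2 is its carbon-carbon double bond and N4-N9 its nitrogen-nitrogen double bond. C3 joins C8 to N9, and C7 joins C2 to N4; each of these two carbons carries two hydrogens. What sits on the alkene carbons? C2 bears a methoxy group and C8 an isopropoxy group. Which bonds go? C3-N9 and C7-N4 break, the ring opens, and N4 and N9 leave as one molecule, `[N:9]#[N:4]`. Which bonds are made? No bond forms between atoms that were apart in the reactant; bonds already there change their order. N4-N9 rises to a triple bond. C3-C8 rises to a double bond, C2-C7 rises to a double bond, and C8-C2 drops to a single bond. And the carbon product? It is the open-chain diene `[CH2:7]=[C:2](OC)[C:8](=[CH2:3])OC(C)C`, with methylene ends at C3 and C7. Every barrier is taken from the reactant at its lowest located minimum; nothing was optimised in a solvent model: the gas-phase geometries are kept, and the energy in such a model is computed on them as they are; every barrier here is an electronic energy at B3LYP-D3(BJ)/def2-SVP. This step's barrier stands at 11.4 kcal/mol in the gas phase and at 12.3 kcal/mol in a conductor-like polarizable continuum model of toluene: the change of medium shifts the barrier by +0.9 kcal/mol. In the class as counted, 345 steps, the median of the shifts is +1.0 kcal/mol, and +0.5 kcal/mol to +1.2 kcal/mol is the span of eight in ten; this step is one of the counted; it lies within that span. Where a further step of this class comes in, the estimate of the barrier in the conductor-like model of toluene is the value in the gas phase plus 1.0 kcal/mol, plus or minus 0.5 kcal/mol, the span's greatest distance from the median; what the margin covers is the shift's spread among the counted steps, not a model's error. On the present step 11.4 kcal/mol plus 1.0 kcal/mol comes out at 12.4 kcal/mol, beside 12.3 kcal/mol computed in the conductor-like model of toluene, and that leaves 0.1 kcal/mol, inside the margin; without the 1.0 kcal/mol of the rule the gap is 0.9 kcal/mol.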